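Notes on this one, drawing first: `CC/[CH:1]=[N+:2](/C)[O-:9].FC(F)(F)C[C:8]#[CH:5]>>CC[C@H:1]1[N:2](C)[O:9][CH:5]=[C:8]1CC(F)(F)F`. C1 carries an ethyl group and a hydrogen, and N2 carries a methyl group and O9. C5 is the terminal alkyne carbon with its hydrogen, and C8 carries a methylene that ends in a trifluoromethyl group. C1-C8 and O9-C5 are the new bonds, and they close a five-membered ring of C1, N2, O9, C5 and C8. C1-N2 drops to a single bond, and the product has its double bond between C5 and C8. The formal charges on N2 and O9 are gone in the product.

The step drawn here, read from left to right, is a 1,3-dipolar cycloaddition of a nitrone to an alkyne.

From these structures the forecaster reasoned that the ethyl and methyl groups would leave the dipole ordinary. The forecaster expected the trifluoromethyl group to exert only an inductive pull across the methylene and to make the alkyne a little more reactive. It reasoned that joining C1 to C8 would bring the ethyl and trifluoroethyl groups near each other and raise the barrier somewhat. The forecaster judged alkynes to be somewhat less reactive than comparable alkenes. For the end of the step, the forecaster reasoned that two strong sigma bonds would replace one alkyne pi bond and the weaker pi interaction of the dipole. The forecaster expected the loss of the nitrone's charge separation to help. It also expected an addition to an alkyne to release more energy than one to an alkene.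

One convention for all the energies here: unless the sentence names something else, read every energy as electronic energy at ωB97M-V/def2-TZVP on geometries from B3LYP-D3(BJ)/def2-SVP in the gas phase and every barrier as measured from the separated molecules. The calculation gives a barrier that comes to 13.5 kcal/mol above the separated molecules, in electronic energy at ωB97M-V/def2-TZVP//B3LYP-D3(BJ)/def2-SVP in the gas phase. For the height of this climb, the blind forecast of 19.0 kcal/mol for the barrier in electronic energy above the separated molecules at ωB97M-V/def2-TZVP//B3LYP-D3(BJ)/def2-SVP in the gas phase proved 5.5 kcal/mol too high.

Now up the ladder of energy kinds. The zero-point term comes first, and the saddle point has a barrier that comes to 14.6 kcal/mol above the separated molecules, in electronic energy with zero-point energy at ωB97M-V/def2-TZVP//B3LYP-D3(BJ)/def2-SVP in the gas phase. Enthalpy is next, with a barrier that comes to 14.2 kcal/mol above the separated molecules, in enthalpy at ωB97M-V/def2-TZVP//B3LYP-D3(BJ)/def2-SVP in the gas phase.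

The free energy of activation is the free-energy gap between the saddle point and the starting molecules, the quantity on which a rate depends.

The first free-energy entry is a barrier that comes to 27.1 kcal/mol above the separated molecules, in free energy (harmonic, 1 atm) at ωB97M-V/def2-TZVP//B3LYP-D3(BJ)/def2-SVP in the gas phase. The low-mode treatment brings a barrier that comes to 28.2 kcal/mol above the separated molecules, in free energy (low modes after Grimme, 1 atm) at ωB97M-V/def2-TZVP//B3LYP-D3(BJ)/def2-SVP in the gas phase. The standard state is the final switch: the harmonic route has a barrier that comes to 25.3 kcal/mol above the separated molecules, in free energy (harmonic, 1 M) at ωB97M-V/def2-TZVP//B3LYP-D3(BJ)/def2-SVP in the gas phase. The low-mode route has a barrier that comes to 26.3 kcal/mol above the separated molecules, in free energy (low modes after Grimme, 1 M) at ωB97M-V/def2-TZVP//B3LYP-D3(BJ)/def2-SVP in the gas phase.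

Now where the step leads. The path ends with a reaction energy of -41.9 kcal/mol between the minima at the two ends of the path, in electronic energy at B3LYP-D3(BJ)/def2-SVP in the gas phase. The same two minima show a reaction energy of -44.0 kcal/mol between the minima at the two ends of the path, in electronic energy at ωB97M-V/def2-TZVP//B3LYP-D3(BJ)/def2-SVP in the gas phase. The full step carries a reaction energy of -51.0 kcal/mol between the separate, relaxed molecules of the two sides, in electronic energy at ωB97M-V/def2-TZVP//B3LYP-D3(BJ)/def2-SVP in the gas phase. The blind forecast of -45.0 kcal/mol for the reaction energy in electronic energy between the separate, relaxed molecules of the two sides at ωB97M-V/def2-TZVP//B3LYP-D3(BJ)/def2-SVP in the gas phase proved 6.0 kcal/mol too high.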